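`C/[N:8]=[N+:3](\C)[N-:6]C(=O)C(F)(F)F.C=CC[CH:7]=[CH2:4]`

Two bonds have to be made, N8-C7 and N6-C4, and you find both in this reaction: `C/[N:8]=[N+:3](\C)[N-:6]C(=O)C(F)(F)F.C=CC[CH:7]=[CH2:4]>>C=CC[C@@H:7]1[N:8](C)[N:3](C)[N:6](C(=O)C(F)(F)F)[CH2:4]1`. As drawn, from left to right, this step is a 1,3-dipolar cycloaddition of an azimine to an alkene.

What is the molecule on the left? It is an open chain of three nitrogens, with N3 in the middle between N8 and N6. N8 is doubly bonded to N3 and carries a methyl group. N3 carries a second methyl group and the formal positive charge. N6 carries the formal negative charge and a trifluoroacetyl group, attached through its carbonyl carbon.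

And its partner? It is a diene of five carbons, with a methylene group between its two double bonds. The double bond that reacts is C7-C4. C4 is a methylene end with two hydrogens, and C7 has one hydrogen and an allyl group.

What do you get on the right? You get one neutral molecule, a five-membered ring of three nitrogens and two carbons.

Now look at the new connections. N8-C7 is a new bond joining the methyl-bearing end nitrogen to the allyl-bearing carbon. N6-C4 is a new bond joining the acylated nitrogen to the methylene end.

Does any bond break outright? None does in the drawing. N8-N3 drops to a single bond. C7-C4 drops to a single bond.

Where are the formal charges on the right? They are gone: N3 and N6 are both neutral in the ring. And C7? It now holds hydrogen, the allyl group, N8 and C4, and it is drawn as a stereocentre with one defined configuration.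

The geometries come from B3LYP-D3(BJ)/def2-SVP and stay the same at both levels; electronic energies in the gas phase are used throughout; reaction energies are differences between the separate, relaxed molecules of the two sides. For this step the calculation gives a reaction energy of -43.7 kcal/mol at M06-2X/def2-TZVP and of -45.7 kcal/mol at ωB97M-V/def2-TZVP, a shift of -2.0 kcal/mol. Over 232 counted steps of this class, the median shift is -2.1 kcal/mol and eight of ten fall between -2.6 kcal/mol and -1.2 kcal/mol; among those counted, this step lies inside that span. Given a further step of the class, the reaction energy at ωB97M-V/def2-TZVP is estimated as the one at M06-2X/def2-TZVP less 2.1 kcal/mol, give or take 0.9 kcal/mol, that span's farthest reach from its median; that margin is on the change of level alone. Worked on this step, -43.7 kcal/mol less 2.1 kcal/mol makes -45.8 kcal/mol; the value computed at ωB97M-V/def2-TZVP is -45.7 kcal/mol, a gap of 0.1 kcal/mol, inside the margin.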